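At the reactant end of the path, before any bond has started to change, the two partners are intact ketenes: chloroketene, `O=[C:1]=[CH:5]Cl`, and bromoketene, `BrC=[C:8]=[O:6]`. Each holds a chain of three atoms joined by two double bonds, running from oxygen through a central carbon to a terminal carbon. In chloroketene the central carbon is C1 and the terminal carbon is C5, which bears one chlorine and one hydrogen. In bromoketene the central carbon is C8 and its oxygen is O6; the terminal carbon carries no label and bears one bromine and one hydrogen. The product drawn for the step is `O=[C:1]1[C@@H:5](Cl)/[C:8](=C\Br)[O:6]1`. As drawn, from left to right, this step is a [2+2] cycloaddition of two ketenes to a 4-alkylidene beta-lactone (the diketene type).

Setting the drawn structures side by side gives the bond changes. Two bonds form, and both join one ketene to the other. The new bond C5-C8 links the chlorine-bearing carbon of chloroketene to the central carbon of bromoketene. The new bond C1-O6 links the central carbon of chloroketene to the oxygen of bromoketene. Meanwhile the double bond C5-C1 drops to a single bond, and the double bond C8-O6 drops to a single bond. The atoms C1, C5, C8 and O6 now make up a four-membered ring, in which C1 and C8 are each bonded to both C5 and O6. The oxygen that stood on C1 in chloroketene remains there as a carbonyl oxygen, and O6 becomes the ring oxygen of the lactone. The double bond from C8 to the bromine-bearing carbon also remains, now outside the ring, as the alkylidene group.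

The groups at the reacting atoms are few. C5 carries the chlorine and a hydrogen directly, and in the product it is a ring carbon with four different neighbours, drawn with a defined configuration. C8 carries no halogen itself, and the bromine sits on its neighbour, the alkylidene carbon, next to a hydrogen. C1 holds the carbonyl oxygen. A path followed from the saddle point runs down to the complex of the two ketenes at one end and to this lactone at the other.

Counted from the complex of the two partners, the energies are electronic, at B3LYP-D3(BJ)/def2-SVP in the gas phase; how far a bond has come is measured by the share made of its change in Wiberg bond order from end to end of the path. 20.2 kcal/mol up to the saddle point, -30.6 kcal/mol from end to end of the path. The saddle point in numbers: C5-C8 1.94 Å (bond order 0.44) and C1-O6 2.28 Å (bond order 0.14). At the saddle point the two forming bonds have come 29% of their way on the mean; its class, 251 steps computed alike, has a median of 33%, with eight of ten from 26% to 44%: this step lies inside that span. Of these steps the half with a reaction energy of -30.8 kcal/mol or under has its saddle points at a median of 28%, the other half at 39%: in this class the bonds have come less far at the saddle points of the more downhill steps; this step is of the less downhill half. Beside two other classes computed alike, from the most downhill on, each with its median reaction energy and the median of how far the bonds have come at its saddle points: a diimide reduction of an alkyne, 67 steps: -89.5 kcal/mol, 15%; this step's class, 251 steps: -30.8 kcal/mol, 33%; an electrocyclic ring opening of a cyclobutenone to a vinylketene, 632 steps: -1.5 kcal/mol, 59%. Over the steps of this step's class the bond in C5-C8's place is the further along at the saddle point in 97 of every 100, the one in C1-O6's place in 0; in 3 the two are level or no call can be made; in this step C5-C8 is the further along. A next step of this step's class has 11 points to allow for around the class's median: eight of ten or more of its steps keep within that; less far the more downhill that next step is.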